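Student: Given `CC(C)C/[C:1](C)=[S+:9]/[O-:2].FC(F)(F)[C:8]#[C:5]C(F)(F)F>>CC(C)C[C@:1]1(C)[S:9][O:2][C:5](C(F)(F)F)=[C:8]1C(F)(F)F`, which bonds have to be made and broken, and how high is the barrier?

Tutor: Two bonds have to be made, C1-C8 and O2-C5. No bond is lost altogether, but two of them give up bond order: C1-S9 drops to a single bond, and C8-C5, drawn as a triple bond, drops to a double bond.

Now let us read the structures to see how this comes about. On the left, C1 carries a methyl group and an isobutyl group and is double-bonded to S9. S9 bears a formal positive charge and is singly bonded to O2, which bears a formal negative charge. That gives a chain of three atoms, C1, S9 and O2, with S9 in the middle. The new bonds go to the two ends of this chain, and S9 receives none.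

The second partner is a symmetrical alkyne: C8 and C5 are joined by the triple bond, and each carries a trifluoromethyl group. The labels tell us which end meets which: C8 bonds to C1, and C5 bonds to O2. Both C1-C8 and O2-C5 form in the same step.

In the product, a ring runs from C1 through S9, O2, C5 and C8 and back to C1. The formal charges are gone as drawn: S9 has single bonds to C1 and O2, and O2 has single bonds to S9 and C5. C1 now holds four different groups, the methyl group, the isobutyl group, S9 and C8, and is a stereocentre. C5 and C8 keep their trifluoromethyl groups and share the ring's double bond.

At the transition state, the reacting atoms form a ring of five atoms.

No structure was relaxed in a solvent: each number there rests on single points at the gas-phase geometries and is set against the gas phase; energies are electronic, at B3LYP-D3(BJ)/def2-SVP, the barrier counted from the complex of the two partners; 0.5 kcal/mol or less counts as about the same.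

The calculation gives this step a barrier of 15.0 kcal/mol in the gas phase.

For acetonitrile, the conductor-like model raises the barrier by 0.3 kcal/mol; SMD lowers it by 0.1 kcal/mol: both count as about the same as in the gas phase.

For toluene, the conductor-like model raises the barrier by 0.1 kcal/mol; SMD raises it by 0.1 kcal/mol: both count as about the same as in the gas phase.

Between the two solvents in the conductor-like model the barrier differs by 0.2 kcal/mol, which counts as about the same.

Charges are IAO charges.

The labelled atoms are C1, S9 and O2 of the charged chain and C8 and C5 of the triple bond; at them, C1-C8 and O2-C5 form, C1-S9 drops to a single bond and C8-C5 drops to a double bond.

Signs aside, the labelled atoms bear 0.29 e less charge at the transition state than at the reactant end of the path.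

Take 100 steps computed alike whose labelled atoms bear over 0.10 e less charge, signs aside, at the transition state: acetonitrile in the conductor-like model lowers the barrier in 31 of them, leaves it about the same in 35 and raises it in 34; this step is among the 35 with about the same barrier; in SMD acetonitrile leaves this step's barrier about the same.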